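Notes to self on the cycloaddition `CC(=O)[N-:6][N+:7](C)=[CH2:5].O=C[CH:9]=[CH2:3]>>CC(=O)[N:6]1[N:7](C)[CH2:5][CH2:3][C@H:9]1C=O`.

Start with what sits where. The first reactant is `CC(=O)[N-:6][N+:7](C)=[CH2:5]`. C5 is a terminal methylene carbon, drawn with a double bond to N7. N7 carries the formal positive charge and a methyl group. N6 carries the formal negative charge and is bonded to N7 on one side and to the carbonyl carbon of an acetyl group on the other. The three reacting atoms of this molecule are thus C5, N7 and N6 in a row, with charges written on the two nitrogens.

The second reactant is `O=C[CH:9]=[CH2:3]`. C3 is the unsubstituted methylene end of the alkene. C9 is the other alkene carbon, and it bears the aldehyde group directly.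

The product is `CC(=O)[N:6]1[N:7](C)[CH2:5][CH2:3][C@H:9]1C=O`. Its ring has five members: two nitrogens and three carbons. Reading across the arrow, C5-C3 forms and N6-C9 forms. C5-N7 drops to a single bond, and C3-C9 drops to a single bond as well. The formal charges on the nitrogens are gone in the product. C9 ends up as a stereocentre holding the aldehyde, next to the acylated N6. The transition state studied is the endo one, with the enal s-cis.

Questions to carry along the path. Where do the atoms stand, and what is the energy, at the reactant end of the stretch in which the bonds change? How high is the barrier, and where on that stretch does the transition state lie? Do the carbon-carbon and the nitrogen-carbon bond change together or one after the other?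

Two conventions, so I do not mix things up when I reread this. For the energies, barriers are counted from the complex of the two partners; unless something else is named they are given in electronic energy, in the gas phase, at B3LYP-D3(BJ)/def2-SVP. For the bonds, by bond order is meant the Wiberg bond order in the IAO basis.

Reactant end. The things to look at are the two gaps between the molecules, from the methylene carbon to the alkene terminus and from the anionic nitrogen to the aldehyde-bearing carbon: at 2% of the stretch of the path in which the bonds change the electronic energy at B3LYP-D3(BJ)/def2-SVP in the gas phase is 1.4 kcal/mol above the complex of the two partners, with C5-C3 at 2.65 Å (bond order 0.10), N6-C9 at 2.66 Å (0.06).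

Next, the top of the profile. In the calculation, the transition state comes at 30% of the stretch of the path in which the bonds change. The climb along this path comes out as a barrier in electronic energy above the complex of the two partners at B3LYP-D3(BJ)/def2-SVP in the gas phase that comes to 4.7 kcal/mol. On the same geometries, the single-point energies yield a barrier in electronic energy above the complex of the two partners at ωB97M-V/def2-TZVP//B3LYP-D3(BJ)/def2-SVP in the gas phase that comes to 9.2 kcal/mol.

Past the top, look again at the same two contacts, each with its own length and bond order, and at the sign of the energy. In the middle of the stretch the computed values are these: at 50% of the stretch of the path in which the bonds change the electronic energy at B3LYP-D3(BJ)/def2-SVP in the gas phase is 1.6 kcal/mol below the complex of the two partners, with C5-C3 at 1.71 Å (bond order 0.80), N6-C9 at 2.34 Å (0.32).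

That leaves the sequence question, which the bond orders followed over the whole path settle: along the path C5-C3 changes before N6-C9.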